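In the azide `[N-:6]=[N+:1]=[N:9]c1c(F)c(F)c(F)c(F)c1F`, the nitrogen N9 carries a pentafluorophenyl ring, and in the alkene `[CH2:2]=[C:7](C)C`, C7 bears two methyl groups while C2 is a methylene end. N9-C7 and N6-C2 are the two bonds that form, and the product `C[C:7]1(C)[CH2:2][N:6]=[N:1][N:9]1c1c(F)c(F)c(F)c(F)c1F` holds a five-membered ring of C7, N9, N1, N6 and C2. The bonds N9-N1 and C7-C2 each drop to a single bond.

From the structures one would expect the electron-withdrawing ring on N9 to make the azide a better electrophilic partner, and the two methyl groups should raise the energy of the alkene's filled orbital. The forecaster reasoned that this pairing would bring the barrier somewhat below that of phenyl azide with ethylene. N9 with its twisted ring should pay a penalty on approaching a carbon with two methyl groups, so the gain would stay limited. Azide additions to simple alkenes were expected to be slow. The exchange of two pi bonds for two sigma bonds should make the reaction exothermic, and the loss of the azide's stabilisation and the new ring with its quaternary centre would temper that.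

To put numbers on these questions, the level is ωB97M-V/def2-TZVP//B3LYP-D3(BJ)/def2-SVP in the gas phase and the energies are given in electronic energy, unless something else is named; a barrier is counted from the separated molecules. At the transition state the reacting atoms form a ring of five atoms. The calculation finds a barrier in electronic energy above the separated molecules at ωB97M-V/def2-TZVP//B3LYP-D3(BJ)/def2-SVP in the gas phase that comes to 17.5 kcal/mol. The blind forecast of 18.0 kcal/mol for the barrier in electronic energy above the separated molecules at ωB97M-V/def2-TZVP//B3LYP-D3(BJ)/def2-SVP in the gas phase was 0.5 kcal/mol too high, which counts as a hit. Beyond the saddle point lies the product, with a reaction energy in electronic energy between the separate, relaxed molecules of the two sides at ωB97M-V/def2-TZVP//B3LYP-D3(BJ)/def2-SVP in the gas phase that comes to -32.2 kcal/mol. The blind forecast of -28.0 kcal/mol for the reaction energy in electronic energy between the separate, relaxed molecules of the two sides at ωB97M-V/def2-TZVP//B3LYP-D3(BJ)/def2-SVP in the gas phase was 4.2 kcal/mol too high.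

That count of the barrier starts from the separated molecules. The two partners can also meet in a complex, and from that minimum the path shows a barrier in electronic energy above the complex of the two partners at ωB97M-V/def2-TZVP//B3LYP-D3(BJ)/def2-SVP in the gas phase that comes to 23.8 kcal/mol. Counted from the complex of the two partners the barrier in electronic energy at B3LYP-D3(BJ)/def2-SVP in the gas phase is 8.6 kcal/mol higher than counted from the separated molecules. One caution: in a basis of this size each partner borrows the other's basis functions once the two are close, which lowers the complex and the transition state by a few kcal/mol against the separated molecules (basis-set superposition).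

Next comes the level of theory, with the geometries kept. On the geometries optimised at B3LYP-D3(BJ)/def2-SVP, the saddle point's and those of the minima on both sides, the barrier in electronic energy above the separated molecules in the gas phase comes to 10.6 kcal/mol at B3LYP-D3(BJ)/def2-SVP, 16.0 kcal/mol at M06-2X/6-311+G(d,p), 14.6 kcal/mol at PBE0-D3(BJ)/def2-TZVP, 16.0 kcal/mol at ωB97X-D/6-311+G(d,p) and 17.5 kcal/mol at ωB97M-V/def2-TZVP. Going from B3LYP-D3(BJ)/def2-SVP to M06-2X/6-311+G(d,p)//B3LYP-D3(BJ)/def2-SVP, in electronic energy in the gas phase, raises the barrier, counted from the separated molecules, by 5.4 kcal/mol. In the same comparison, going from B3LYP-D3(BJ)/def2-SVP to PBE0-D3(BJ)/def2-TZVP//B3LYP-D3(BJ)/def2-SVP, in electronic energy in the gas phase, raises the barrier, counted from the separated molecules, by 4.0 kcal/mol, and going from B3LYP-D3(BJ)/def2-SVP to ωB97X-D/6-311+G(d,p)//B3LYP-D3(BJ)/def2-SVP, in electronic energy in the gas phase, raises the barrier, counted from the separated molecules, by 5.4 kcal/mol.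

The medium comes last. Going from the gas phase to a conductor-like polarizable continuum model of acetonitrile at B3LYP-D3(BJ)/def2-SVP, in electronic energy, moves the barrier, counted from the separated molecules, by 0.7 kcal/mol, which counts as about the same, and going from the gas phase to the SMD (solvation model based on density) continuum model of acetonitrile at B3LYP-D3(BJ)/def2-SVP, in electronic energy, moves the barrier, counted from the separated molecules, by 0.7 kcal/mol, which counts as about the same. Going from the gas phase to a conductor-like polarizable continuum model of toluene at B3LYP-D3(BJ)/def2-SVP, in electronic energy, moves the barrier, counted from the separated molecules, by 0.4 kcal/mol, which counts as about the same, and going from the gas phase to the SMD (solvation model based on density) continuum model of toluene at B3LYP-D3(BJ)/def2-SVP, in electronic energy, moves the barrier, counted from the separated molecules, by 0.8 kcal/mol, which counts as about the same.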